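What could the forecaster see? The structures, the bonds that change, the level and the medium. What could it not see? Any number from the calculation. I begin at the same place, with the drawing alone.

I write the step down: `c1coc(/[CH:5]=[CH:9]/[CH:3]=[CH2:7])c1.C=CC(=O)[CH:1]=[CH2:4]>>C=CC(=O)[C@H:1]1[C@H:5](c2ccco2)[CH:9]=[CH:3][CH2:7][CH2:4]1`.

As drawn, from left to right, this step is a Diels-Alder reaction.

Partner A is `[CH2:7]=[CH:3]/[CH:9]=[CH:5]/c1ccco1`, which bears C3, C5, C7 and C9, and partner B is `C=CC(=O)[CH:1]=[CH2:4]`, which bears C1 and C4.

I read the labels off the drawing and commit to them. C5 bears the furan ring. C9 and C3 are the middle of the chain in partner A. C7 is the methylene end of that chain. C1 bears the carbonyl group in partner B. C4 is the methylene end of the reacting vinyl group. The other vinyl group stays as drawn. The furan ring stays as drawn too.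

Now the bonds. C7-C4 forms. C5-C1 forms. Those are the two new bonds. C3-C9 rises to a double bond. C7-C3 drops to a single bond. C9-C5 drops to a single bond. C4-C1 drops to a single bond. The new ring has six atoms: C1, C5, C9, C3, C7 and C4.

Next I follow the forecaster's reasoning. The forecaster reasoned that the furan ring would donate electrons into the chain of partner A. It reasoned that the ketone would withdraw electrons from the vinyl group of partner B. The forecaster reasoned that C5-C1 would be the shorter and more advanced bond because the donor stood on C5 and the acceptor on C1, but it had the rule backwards: such groups activate the far carbons, making C7 the nucleophilic end and C4 the electrophilic end. It expected C7-C4 to lag and to stay longer. The forecaster inferred that both forming bonds would be long at the saddle point. It expected a transition state that came early. The forecaster argued that lost translational and rotational entropy would add to the electronic barrier in the gas phase. It guessed one value for that barrier and one length for each forming bond.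

Now I open the calculation. The transition state on this path is exo, with the ketone's carbonyl group s-cis to the reacting C4-C1 double bond, and its reacting atoms form a ring of six atoms.

I start with the two methylene ends. The optimised structure has C7-C4 measuring 2.00 Å at the transition state. The forecast of 2.42 Å for C7-C4 was 0.42 Å too long.

Now the other new bond. The saddle point has C5-C1 measuring 2.78 Å. The forecast of 2.18 Å for C5-C1 was 0.60 Å too short.

I set the two side by side: C5-C1 at the transition state, 2.78 Å, is longer than C7-C4, 2.00 Å. I turn to the finished ring, with C7-C4 measuring 1.55 Å at the product end of the path and C5-C1 measuring 1.57 Å.

How far have the bonds come? Charges are IAO charges and bond orders are Wiberg bond orders in the IAO basis, at B3LYP-D3(BJ)/def2-SVP. The saddle point carries a bond order of 0.49 for C7-C4 at the transition state and a bond order of 0.15 for C5-C1. C7-C4 has covered 49% of the way to its product bond order, and C5-C1 has covered 16% of the way to its product bond order. The two forming bonds have made 32% of their change in bond order on average.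

That brings me to the look of the saddle point. The blind forecast that the transition state would be early holds: the transition state is early. C7-C4 is further along than C5-C1 at the transition state. Along the path C7-C4 changes before C5-C1. The path runs in two stages through a single transition state, with no minimum between them. I also note a synchronicity of 0.49 at the transition state.

What of the bonds inside each partner? Partner A shows a bond order of 1.38 for C3-C9 at the transition state, a bond order of 1.41 for C7-C3 and a bond order of 1.49 for C9-C5. Partner B shows a bond order of 1.42 for C4-C1.

What about charge? Partner A has given up 0.16 e of charge at the transition state, and partner B has taken up 0.16 e of charge at the transition state.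

Now the energies. Unless the sentence names something else, read every energy as free energy (harmonic, 1 atm) at ωB97M-V/def2-TZVP on geometries from B3LYP-D3(BJ)/def2-SVP in the gas phase and every barrier as measured from the separated molecules.

What does reaching the saddle point cost each partner? The electronic distortion energy of partner A at B3LYP-D3(BJ)/def2-SVP in the gas phase, 14.3 kcal/mol, is larger than that of partner B, 10.2 kcal/mol. Against that stands an electronic interaction energy of -18.9 kcal/mol between the two distorted partners at the transition state at B3LYP-D3(BJ)/def2-SVP in the gas phase.

I take the climb in stages of my own reading. I begin with a barrier of 5.5 kcal/mol at B3LYP-D3(BJ)/def2-SVP in the gas phase, in electronic energy, above the separated molecules.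

Two solvents come next. At B3LYP-D3(BJ)/def2-SVP, in electronic energy, the SMD (solvation model based on density) continuum model of toluene in place of the gas phase moves the barrier, counted from the separated molecules, by 0.7 kcal/mol: the two values count as about the same. At B3LYP-D3(BJ)/def2-SVP, in electronic energy, the SMD (solvation model based on density) continuum model of acetonitrile in place of the gas phase moves the barrier, counted from the separated molecules, by 0.8 kcal/mol: the two values count as about the same.

The step as a whole carries a -24.2 kcal/mol reaction energy at ωB97M-V/def2-TZVP//B3LYP-D3(BJ)/def2-SVP in the gas phase, in free energy (harmonic, 1 atm), between the separate, relaxed molecules of the two sides.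

One question remains. How high is the climb in free energy? With the saddle point and the minima on both sides kept as optimised at B3LYP-D3(BJ)/def2-SVP, the barrier in free energy (harmonic, 1 atm) above the separated molecules in the gas phase comes to 20.4 kcal/mol at B3LYP-D3(BJ)/def2-SVP, 27.1 kcal/mol at M06-2X/def2-TZVP, 21.0 kcal/mol at PBE0-D3(BJ)/def2-TZVP, 27.8 kcal/mol at ωB97X-D/def2-TZVP and 28.6 kcal/mol at ωB97M-V/def2-TZVP. The blind forecast of 25.0 kcal/mol for the barrier in free energy (harmonic, 1 atm) above the separated molecules at ωB97M-V/def2-TZVP//B3LYP-D3(BJ)/def2-SVP in the gas phase was 3.6 kcal/mol too low.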